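`N#Cc1ccc([C@:4]23O[C@H:7]([CH:2]=[CH:5]2)[C:8](C(F)(F)F)=[C:6]3C(F)(F)F)cc1`

Read from the drawing, the groups on the reacting atoms are these: C4 carries a phenyl ring with a cyano group at the position opposite C4, C7 carries a hydrogen, C6 and C8 each carry a trifluoromethyl group, and C2 and C5 each carry a hydrogen. The step as drawn is `N#Cc1ccc([C@:4]23O[C@H:7]([CH:2]=[CH:5]2)[C:8](C(F)(F)F)=[C:6]3C(F)(F)F)cc1>>N#Cc1ccc(-[c:4]2o[cH:7][c:8](C(F)(F)F)[c:6]2C(F)(F)F)cc1.[CH:5]#[CH:2]`. The step drawn here, read from left to right, is a retro-Diels-Alder loss of an alkyne from a 7-oxanorbornadiene to a furan.

The reactant is a bridged bicycle. C4 and C7 are its two bridgeheads, and the oxygen atom spans them as a one-atom bridge, bonded to each. Two carbon bridges of two atoms each link the same bridgeheads: C5 and C2, joined by a double bond, and C6 and C8, joined by another double bond. The carbons alone make up a six-membered ring of C4, C5, C2, C7, C8 and C6. The two double bonds carry different groups: the C2-C5 bond bears hydrogens alone, and the C6-C8 bond bears the two trifluoromethyl groups. The bridgeheads differ as well: C4 is a quaternary carbon bound to the aryl ring, the oxygen, C5 and C6, whereas C7 is bound to a hydrogen, the oxygen, C2 and C8.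

Two bonds break in the step, C4-C5 and C7-C2, and these are the only connections between the bridge of C2 and C5 and the rest of the molecule. With both gone, that bridge leaves as acetylene, each of its carbons keeping its hydrogen, and C2-C5 rises to a triple bond. No new connection appears between atoms that were apart in the reactant. What remains is a five-membered ring of the oxygen, C4, C6, C8 and C7, the furan of the product. In it C4-C6 rises to a double bond, C8-C7 rises to a double bond, and C6-C8 drops to a single bond. The oxygen keeps its bonds to C4 and to C7, and the aryl ring, the two trifluoromethyl groups and the hydrogen on C7 stay on the atoms that carried them in the reactant. C4 and C7, each with four neighbours in the reactant, have three in the product. The drawing fixes the two ends of the step and says nothing of the path between them.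

How far a bond has come means the share that it has made of its change in Wiberg bond order between the path's two ends; energies are electronic, at B3LYP-D3(BJ)/def2-SVP, in the gas phase, counted from the minimum at the reactant end of the path. 34.7 kcal/mol up to the saddle point, +6.8 kcal/mol from end to end of the path. The saddle point has C4-C5 at 2.21 Å (bond order 0.36) and C7-C2 at 2.03 Å (bond order 0.46). On the mean the two breaking bonds have come 58% of their way at the saddle point; the 90 steps of its class computed alike show a median of 60%, eight of ten between 59% and 62%: this step lies at the lower edge of that span, within a point of its end. Up to a reaction energy of +11.2 kcal/mol, their median, these steps make up the less uphill half, with saddle points at a median of 60%; the other half at 61%: within a point of each other: in this class the two halves do not part; this step is of the less uphill half. Beside two other classes computed alike, from the most downhill on, each with its median reaction energy and the median of how far the bonds have come at its saddle points: a 1,3-dipolar cycloaddition of an azomethine imine to an alkyne, 57 steps: -58.7 kcal/mol, 24%; a 6 pi electrocyclic ring closure, 174 steps: -22.7 kcal/mol, 40%; this step's class, 90 steps: +11.2 kcal/mol, 60%. On a next step of this step's class allow for 2 points to either side of the class's median: eight of ten or more of its steps lie within that.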